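Let us start with what stands on the board. The reactant is `C[CH:1]([N:3]=[CH2:4])[C:9](=O)O`. C1 carries a methyl group, a hydrogen, the nitrogen N3 and the carboxyl carbon C9. N3 is doubly bonded to C4, a methylene end, and H4 is one of the hydrogens on C4. C9 bears a doubly bonded oxygen and a hydroxyl group. On the product side we draw `C[CH:1]=[N+:3]=[CH-:4]`, with a formal positive charge on N3 and a formal negative charge on C4, and next to it `O=[CH:9]O`.

Now the bonds. C9-H4 forms. C4-H4 breaks, and C1-C9 breaks. The reacting atoms C1, N3, C4, H4 and C9 form a ring of five atoms at the transition state.

What would one say from the structures alone? A forecaster who saw no numbers reasoned that H4 would have to leave like a hydride and land on a carboxyl carbon that should be a poor acceptor. It reasoned that nothing beyond the nitrogen would stabilise the charge-separated product, so the products should lie high. From that the forecaster concluded that the transition state should look like the products and come late. The forecaster expected the carbon-carbon bond to stretch first, because that should make C9 more cation-like and so pull the hydrogen across. The hydrogen transfer would then trail, and the forecaster pictured two recognisable stages through one saddle point. With the tight ring and the poor acceptor, the forecaster expected a very high barrier.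

Before we walk the path we fix our conventions: the level is B3LYP-D3(BJ)/def2-SVP in the gas phase and the energies are given in electronic energy, unless something else is named; a barrier is counted from the minimum at the reactant end of the path. One more convention: by bond order is meant the Wiberg bond order in the IAO basis.

We go straight to the top of the path and look at the three bonds around H4 and C9. In the calculation, at 52% of the stretch of the path in which the bonds change the electronic energy at B3LYP-D3(BJ)/def2-SVP in the gas phase is 65.4 kcal/mol above the minimum at the reactant end of the path, with C9-H4 at 1.30 Å (bond order 0.57), C4-H4 at 1.53 Å (0.35), C1-C9 at 2.18 Å (0.33). Both breaking bonds and the new bond can be read side by side there. Concerning the place of the saddle point, the blind forecast that the transition state would be late holds: judged by how far the bond changes have come, the transition state is late.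

How high is that, written as a barrier? The path's own level yields a 65.4 kcal/mol barrier in electronic energy above the minimum at the reactant end of the path at B3LYP-D3(BJ)/def2-SVP in the gas phase. A single-point energy on the same geometry comes out as a 72.9 kcal/mol barrier in electronic energy above the minimum at the reactant end of the path at ωB97M-V/def2-TZVP//B3LYP-D3(BJ)/def2-SVP in the gas phase. As to the height, the blind forecast of 58.0 kcal/mol for the barrier in electronic energy above the minimum at the reactant end of the path at B3LYP-D3(BJ)/def2-SVP in the gas phase lies 7.4 kcal/mol under the calculated value.

Next we ask how the changes are spread over the path. The blind forecast that the path would run in two stages does not hold: the path runs in one stage. On the sequence of the carbon-carbon cleavage and the hydrogen's arrival, the forecast that C1-C9 would change before C9-H4 along the path stays open: the calculation does not settle it.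

Finally we move to the product end and look at where H4 sits and how far apart the fragments stand: at 98% of the stretch of the path in which the bonds change the electronic energy at B3LYP-D3(BJ)/def2-SVP in the gas phase is 48.7 kcal/mol above the minimum at the reactant end of the path, with C9-H4 at 1.12 Å (bond order 0.85), C4-H4 at 2.02 Å (0.06), C1-C9 at 2.58 Å (0.05).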